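The opening thought on seeing `O=[C:1]1[CH:8]=[C:6](c2ccco2)[C@@H:9]1Cl>>O=[C:1]=[CH:8]/[C:6](c1ccco1)=[CH:9]\Cl` went to the chlorine on the ring. The step drawn here, read from left to right, is an electrocyclic ring opening of a cyclobutenone to a vinylketene. The reactant holds a ring of four atoms. Going round it, C1 carries the carbonyl oxygen, C6 carries the furan ring, and C9 carries the chlorine and one hydrogen. C1-C9 breaks. C1-C8 rises to a double bond, C6-C9 rises to a double bond, and C8-C6 drops to a single bond.

The forecaster reasoned that this chlorine would have to turn as the ring opened. It reasoned that a lone-pair donor should prefer to rotate outward, away from the breaking bond. It mistakenly held that an inward turn would force the donor's filled orbitals to mix with the developing antibonding combination; the real penalty is their repulsion with the filled σ orbital of the breaking bond. The forecaster inferred from the drawn product that chlorine had rotated inward and hydrogen outward. It judged that direction to be electronically disfavoured. The forecaster concluded that the climb would stand above that of the unsubstituted parent. The furan ring on C6 was expected to give only modest help through conjugation.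

The forecaster assumed a reaction enthalpy near zero. It reasoned that the saddle point should then lie roughly midway along the path. C1-C9 should be stretched well past a single bond there. The two ends should still be short of full separation. The ketene and the alkene should be only partly developed at that point. The forecaster judged that position central.

Now for the calculation. Energies are given in enthalpy at ωB97M-V/def2-TZVP//B3LYP-D3(BJ)/def2-SVP in the gas phase, unless something else is named, and a barrier is counted from the minimum at the reactant end of the path. The path runs in one stage, and its saddle point carries a single imaginary frequency of 571i cm-1. Going from `O=C1C=C(c2ccco2)[C@@H]1Cl` up to that saddle point takes a barrier of 32.4 kcal/mol in enthalpy above the minimum at the reactant end of the path at ωB97M-V/def2-TZVP//B3LYP-D3(BJ)/def2-SVP in the gas phase. The blind forecast of 34.0 kcal/mol for the barrier in enthalpy above the minimum at the reactant end of the path at ωB97M-V/def2-TZVP//B3LYP-D3(BJ)/def2-SVP in the gas phase lies 1.6 kcal/mol over the calculated value and counts as a hit. The other end of the path, `O=C=C/C(=C\Cl)c1ccco1`, comes with a -1.0 kcal/mol reaction energy in enthalpy between the minima at the two ends of the path at ωB97M-V/def2-TZVP//B3LYP-D3(BJ)/def2-SVP in the gas phase.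

Back to the bond that opens the ring: the optimised structures have C1-C9 at 1.57 Å at the reactant end of the path and C1-C9 at 2.16 Å at the transition state. On that length, the forecast of 2.10 Å for C1-C9 is 0.06 Å shorter than the calculated value and counts as a hit.

What do the electrons do at the two ends of this bond? The bond orders are of Wiberg's kind, in the IAO basis and the charges are IAO charges, at B3LYP-D3(BJ)/def2-SVP. The two carbons start with 0.37 e on C1 at the reactant end of the path and -0.14 e on C9. At the transition state they have 0.41 e on C1 at the transition state and -0.25 e on C9.

How far have the bonds come by then? The calculation finds a bond order of 0.39 for C1-C9, and C1-C9 has covered 60% of the way to its product bond order. The remaining three bonds stand at a bond order of 1.36 for C1-C8, a bond order of 1.27 for C6-C9 and a bond order of 1.32 for C8-C6. The blind forecast that the transition state would be central does not hold: the saddle point is late.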